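`C1C[C:5](=[CH2:6])[C:8]1=[CH2:1].C1COC([CH:7]=[O:4])O1>>C1COC([C@@H:7]2[CH2:1][C:8]3=[C:5](CC3)[CH2:6][O:4]2)O1`

`C1C[C:5](=[CH2:6])[C:8]1=[CH2:1].CC(=O)OC[CH:7]=[O:4]>>CC(=O)OC[C@H:7]1[CH2:1][C:8]2=[C:5](CC2)[CH2:6][O:4]1`

The two reactions shown share their class: either one, taken from left to right as drawn, is a hetero-Diels-Alder reaction of a diene with a heterodienophile.

The single change between the two reactions is the group on C7: a 1,3-dioxolan-2-yl ring in the 1,3-dioxolan-2-yl member, an acetoxymethyl group in the acetoxymethyl member. On the left-hand side of each reaction stand two molecules. One is the same diene in both, a four-membered carbon ring whose adjacent atoms C8 and C5 carry the methylene ends C1 and C6. The other is an aldehyde, with C7 doubly bonded to O4 and bearing the varied group. On the right-hand side stands one molecule. Its new bonds are C1-C7 and C6-O4. C1-C8, C5-C6 and C7-O4 each drop to a single bond, and C8-C5 rises to a double bond. C7, C1, C8, C5, C6 and O4 make up a six-membered ring with one oxygen, fused to the four-membered ring along C8-C5. On both sides the varied group stands directly on C7, an atom whose bonds change. Its attached atom is a ring carbon flanked by two oxygens in the 1,3-dioxolan-2-yl member and a methylene carbon in the acetoxymethyl member, whose ester oxygen stands two bonds from C7.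

Neither the kind of energy nor the medium changes: each number is an electronic reaction energy in the gas phase; two reaction energies within 1.0 kcal/mol of each other are too close to call; otherwise the more negative one is named as the lower; one definition serves both members: right-hand side less left-hand side, taken between the separate, relaxed molecules of the two sides; structures are not part of the comparison: reactants and products are those optimised at B3LYP-D3(BJ)/def2-SVP for both levels.

At B3LYP-D3(BJ)/def2-SVP the reaction energy of the 1,3-dioxolan-2-yl member is -28.1 kcal/mol and that of the acetoxymethyl member -24.4 kcal/mol: a difference of 3.7 kcal/mol, and the 1,3-dioxolan-2-yl member lies lower.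

The 1,3-dioxolan-2-yl member has a reaction energy of -28.6 kcal/mol at ωB97M-V/def2-TZVP, the acetoxymethyl member one of -24.2 kcal/mol: a difference of 4.4 kcal/mol, and the 1,3-dioxolan-2-yl member lies lower.

The acetoxymethyl member's reaction energy less the 1,3-dioxolan-2-yl member's equals the energy of an exchange on paper, in which the acetoxymethyl member's reaction runs forwards and the 1,3-dioxolan-2-yl member's backwards.

The step from B3LYP-D3(BJ)/def2-SVP to ωB97M-V/def2-TZVP changes the reaction energy of the 1,3-dioxolan-2-yl member by -0.5 kcal/mol and that of the acetoxymethyl member by +0.2 kcal/mol; the difference was +3.7 kcal/mol and becomes +4.4 kcal/mol: a change of 0.7 kcal/mol.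

Within the class (1,499 counted pairs from 1,358 reactions), 0.5 kcal/mol is the median size of a difference's change, 1.3 kcal/mol that of a reaction energy's shift; in eight pairs out of ten the change is 1.3 kcal/mol or less; 1,075 pairs can be ranked at B3LYP-D3(BJ)/def2-SVP, and at ωB97M-V/def2-TZVP the ranking is unchanged in 960, reversed in 2 and lost, as too close, in 113; the pairs counted for the class include this pair.

If a further pair from the class is to be judged, take the difference as it stands at B3LYP-D3(BJ)/def2-SVP and use that value at ωB97M-V/def2-TZVP: eight pairs out of ten stay within 1.3 kcal/mol; in 960 of the 1,075 ranked pairs the lower member stays the same; single reaction energies are shifted at least twice as much, 1.3 kcal/mol against 0.5 kcal/mol in the median; the 1.3 kcal/mol reflects how the differences scatter, not how accurate either level is.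

In this pair the difference changes by 0.7 kcal/mol, within the rule's 1.3 kcal/mol; and the 1,3-dioxolan-2-yl member keeps the lower reaction energy from B3LYP-D3(BJ)/def2-SVP to ωB97M-V/def2-TZVP.

How often such an estimate holds was counted on some computed cases of the class; for further cases it may hold less often.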